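Two bonds are at stake, one to make and one to break, in `O=[S@:1](c1cc(F)cc(F)c1)[O:4][CH2:5][C:8](Cl)=[CH2:7]>>O=[S:1](c1cc(F)cc(F)c1)([CH2:7][C:8](Cl)=[CH2:5])=[O:4]`: C7-S1 forms and C5-O4 breaks. The step drawn here, read from left to right, is a [2,3] rearrangement of an allyl sulfinate to an allyl sulfone.

Read the drawing with me. S1 carries the aryl ring with its two fluorines, a doubly bonded oxygen and O4. O4 is joined to the methylene carbon C5, C5 is joined to C8, which bears the chlorine, and C8 is joined to the methylene end C7 through a double bond. You can see further changes in the drawing as well: C7-C8 drops to a single bond, while C8-C5 and O4-S1 each rise to a double bond.

What do you need to ask? Does all of this happen in one passage, or does something sit in between? At the saddle point, which of the two bonds has come further? What happens to the charge on O4 and S1? And how high is the pass?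

Start with the shape of the path. The path has a single stage, and its saddle point has a single imaginary frequency of 348i cm-1. At the transition state the reacting atoms S1, O4, C5, C8 and C7 form a ring of five atoms.

How long are the two bonds there? The optimised structure has C7-S1 at 2.49 Å and C5-O4 at 2.02 Å at the transition state. For scale, take the two ends of the path: C5-O4 at 1.42 Å at the reactant end of the path and C7-S1 at 1.84 Å at the product end of the path.

Bond orders are Wiberg bond orders in the IAO basis and charges are IAO charges, at B3LYP-D3(BJ)/def2-SVP. How far has each bond come? C7-S1 has made 33% of its change in bond order at the transition state, and C5-O4 has made 60% of its change in bond order. As for the sequence, along the path C5-O4 changes before C7-S1. Where between reactant and product are you at the saddle point? The two forming and breaking bonds have made 46% of their change in bond order on average at the transition state, and this is a central transition state.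

Now the charges, each beside its starting value. The calculation has -0.56 e on O4 at the reactant end of the path, and then -0.72 e on O4 at the transition state. Beside it, the sulfur shows 1.24 e on S1 at the reactant end of the path, and then 1.46 e on S1 at the transition state.

So how high is the pass? Now the energies: unless the sentence names something else, read every energy as free energy (harmonic, 1 atm) at ωB97M-V/def2-TZVP on geometries from B3LYP-D3(BJ)/def2-SVP in the gas phase and every barrier as measured from the reactant at its lowest located minimum. The climb comes out as a 37.0 kcal/mol barrier in free energy (harmonic, 1 atm) above the reactant at its lowest located minimum at ωB97M-V/def2-TZVP//B3LYP-D3(BJ)/def2-SVP in the gas phase. And where does the step end? It closes with a reaction energy that comes to -9.2 kcal/mol in free energy (harmonic, 1 atm) between the reactant and the product, each at its lowest located minimum at ωB97M-V/def2-TZVP//B3LYP-D3(BJ)/def2-SVP in the gas phase.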